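Problem. Take the step `CC(C)(O)[N+:3](C)([O-:8])[CH3:6]>>CC(C)(O)[N:3](C)[O:8][CH3:6]`, in which a methyl group changes its attachment inside one molecule. How high is the barrier, and how long are the two changing bonds, C6-N3 and C6-O8, at the transition state? The convention wanted for the answer is this: unless something else is named, an energy here is an electronic energy at B3LYP-D3/TZVP in the gas phase, and a barrier is counted from the reactant as the data set optimised it on its own. The energies are the RGD1 data set's own, at B3LYP-D3/TZVP; the set assigned the saddle point to this reaction with a trained classifier and reports no path followed from it at a DFT level; bond orders and charges are ours, at B3LYP-D3(BJ)/def2-SVP on the data set's geometries. The data set lists this step in the opposite direction: the side told here as the reactant is the one that it lists as the product, and the barrier told here is counted from the data set's own energies of the saddle point and of that side.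

Solution. Read the structures before anything else. The reactant `CC(C)(O)[N+:3](C)([CH3:6])[O-:8]` has a nitrogen N3 with four substituents and a formal positive charge: two methyl groups, one of them C6, the oxygen O8 with its formal negative charge, and a carbon that carries two methyl groups and a hydroxyl group. The product `[CH3:6][O:8][N:3](C)C(C)(C)O` has a neutral N3 with three substituents, and C6 now sits on O8 as a methoxy group. Both formal charges are gone in the product. The nitrogen-oxygen bond is drawn single on both sides, and so is everything in the hydroxyl-bearing arm, so I leave those alone.

Which bonds change? Comparing the two drawings, C6-N3 breaks. The other change is that C6-O8 forms. Nothing else in the connectivity differs, and the product side is one molecule.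

What kind of transition state does that make? C6 is bonded to N3 in the reactant and to O8 in the product, and N3 and O8 are neighbours. The reacting atoms are therefore N3, O8 and C6, and they form a ring of three atoms at the saddle point.

Where does the methyl carbon stand between its two partners? For the saddle point the calculation gives C6-N3 at 1.84 Å and C6-O8 at 1.89 Å at the transition state.

How much bonding does C6 keep to each side there? A note on terms: by bond order is meant the Wiberg bond order in the IAO basis, by charge the IAO charge, at B3LYP-D3(BJ)/def2-SVP on the data set's geometries. The calculation gives a bond order of 0.50 for C6-N3 at the transition state and a bond order of 0.42 for C6-O8. In terms of each bond's own change: C6-N3 has made 47% of its change in bond order, and C6-O8 has made 39% of its change in bond order. Averaged, on average the two forming and breaking bonds stand at 43% of their change in bond order, and the calculation's verdict on position is that the transition state is central.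

What has become of the formal charges at the saddle point? The calculation finds a charge of 0.02 e on N3 at the transition state, a charge of -0.58 e on O8 and a charge of -0.15 e on C6.

How high is the climb? The calculation gives a barrier of 66.1 kcal/mol in electronic energy at B3LYP-D3/TZVP in the gas phase (above the reactant as the data set optimised it on its own).

How do the two sides compare in energy? The calculation gives a -7.2 kcal/mol reaction energy in electronic energy at B3LYP-D3/TZVP in the gas phase (between the molecules of the two sides, each as the data set optimised it on its own).

And the way back, methyl from O8 to N3? For that direction the calculation gives a reverse barrier in electronic energy at B3LYP-D3/TZVP in the gas phase (above the product as the data set optimised it on its own) that comes to 73.3 kcal/mol.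

The answer: a barrier of 66.1 kcal/mol in electronic energy at B3LYP-D3/TZVP in the gas phase (above the reactant as the data set optimised it on its own); C6-N3 at 1.84 Å and C6-O8 at 1.89 Å at the transition state.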